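Which bonds change in `C[N:7]=[N+:5]=[N-:6].CC[C:2](C)=[CH2:8]>>CC[C@:2]1(C)[N:6]=[N:5][N:7](C)[CH2:8]1`, and how high is the barrier for that step?

Start with the bonds to be made, and read them off the labels. N7-C8 forms and N6-C2 forms: these are the two new bonds. Nothing on the drawing breaks outright. N7-N5 drops to a single bond and C8-C2 drops to a single bond, so each partner keeps its skeleton and the two are joined at both ends.

Now look at each partner in turn. On the left stands an azide: a chain of three nitrogens, N7, N5 and N6, with a methyl group on N7. As drawn, N5 carries a formal plus charge and N6 a formal minus charge. On the right stands an alkene whose double bond runs between C8, a methylene end, and C2, which carries a methyl group and an ethyl group.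

Next, look at the ends. The outer atoms of the chain are N7 and N6, and the alkene offers C8 and C2. In the drawn product N7, the nitrogen with the methyl group, is bonded to the methylene carbon C8, and N6, the bare end of the chain, is bonded to C2.

The product as drawn carries no formal charges. Its nitrogen chain is intact, with N7 singly bonded to N5 and N5 doubly bonded to N6. C2 now bears four different substituents: the methyl group, the ethyl group, N6 and C8. It is a stereocentre, drawn with one configuration.

All of this happens in the same step, with one saddle point between the partners and the product. At that saddle point the reacting atoms form a ring of five atoms: N7, N5, N6, C2 and C8. How high is it, then?

No structure was relaxed in a solvent: each number there rests on single points at the gas-phase geometries and is set against the gas phase; energies are electronic, at B3LYP-D3(BJ)/def2-SVP, the barrier counted from the complex of the two partners; 0.5 kcal/mol or less counts as about the same. The two partners of that complex are the azide and the alkene drawn above. The calculation gives this step a barrier of 20.3 kcal/mol in the gas phase. With the conductor-like model, acetonitrile raises the barrier by 0.5 kcal/mol; toluene raises it by 0.3 kcal/mol: both count as about the same as in the gas phase. With SMD, acetonitrile lowers the barrier by 0.3 kcal/mol; toluene lowers it by 0.6 kcal/mol: the first counts as about the same as in the gas phase. For toluene SMD leaves the barrier 0.9 kcal/mol below the conductor-like model's, the larger of the two gaps between the models. Charges are IAO charges. The labelled atoms are the three nitrogens of the azide chain, N7, N5 and N6, and the two alkene carbons, C2 and C8; at them N7-C8 and N6-C2 form, and N7-N5 and C8-C2 drop to single bonds. At the transition state the labelled atoms bear 0.33 e less charge, signs aside, than at the reactant end of the path. In every 100 steps computed alike whose labelled atoms bear over 0.10 e less charge, signs aside, at the transition state, acetonitrile in the conductor-like model lowers the barrier in 31, raises it in 33 and leaves it about the same in 36: this step belongs to the 36 with about the same barrier; in SMD acetonitrile leaves this step's barrier about the same.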